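Bonds to make and break in `COC(=O)[C:6]#[N+:5][S-:7].COC(=O)[C:1]#[C:2]C(F)(F)F>>COC(=O)[c:6]1[n:5][s:7][c:1](C(=O)OC)[c:2]1C(F)(F)F`: C6-C2 forms, S7-C1 forms, and the list of bonds that break outright stays empty.

As drawn, from left to right, this step is a 1,3-dipolar cycloaddition of a nitrile sulfide to an alkyne.

Two molecules stand on the left. The nitrile sulfide `COC(=O)[C:6]#[N+:5][S-:7]` is a three-atom chain running C6, N5, S7, with S7 at its end. C6-N5 is drawn as a triple bond, N5 carries a formal plus charge and S7 a formal minus charge. A methyl ester group sits on C6. The other molecule, `COC(=O)[C:1]#[C:2]C(F)(F)F`, is an alkyne whose triple bond is C2-C1. A methyl ester group sits on C1 and a trifluoromethyl group sits on C2, so the two alkyne carbons carry different groups and the alkyne has two distinct ends.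

One molecule stands on the right, `COC(=O)[c:6]1[n:5][s:7][c:1](C(=O)OC)[c:2]1C(F)(F)F`, and it contains one five-membered ring. Going round it, the atoms are C6, N5, S7, C1 and C2, and C2 closes back onto C6. The drawing pairs S7 with the ester-bearing end of the alkyne and C6 with the trifluoromethyl-bearing end. C6-N5 and C2-C1 each still join the same two atoms on the right, now as ring bonds, and neither is drawn as a triple bond there. The formal charges on N5 and S7 are absent from the product as drawn, which is a neutral structure with no charged atom.

A reaction energy here is the product side's energy less the reactant side's, taken between the separate, relaxed molecules of the two sides; everything here is at B3LYP-D3(BJ)/def2-SVP in the gas phase, the geometries and harmonic frequencies too; throughout this class two molecules become one; 298.15 K, every species an ideal gas at 1 atm.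

This step's reaction energy: -87.8 kcal/mol in electronic energy, -68.2 kcal/mol in free energy; the correction is +19.6 kcal/mol.

+17.3 kcal/mol is the entropy term by itself: two freely moving molecules have become one, which trades translation and rotation for vibration; the rest of the correction, +2.3 kcal/mol, is zero-point energy and thermal enthalpy.

Over 22,021 computed steps of every class in which two molecules become one (up to 28 non-hydrogen atoms), the correction has a median of +18.1 kcal/mol, and four in five lie between +16.1 kcal/mol and +19.7 kcal/mol; so a step of no known class is estimated by its electronic reaction energy plus 18.1 kcal/mol, with 2.0 kcal/mol as the margin. That count is mostly of cycloadditions, though, and a whole class of any kind can lie outside its margin, often at about 15 kcal/mol.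

Narrowed to this class (396 counted steps) the median correction is +17.4 kcal/mol and four in five fall between +15.9 kcal/mol and +19.4 kcal/mol; this step lies over that range.

With the class known, add 17.4 kcal/mol to a further step's electronic reaction energy to get the one in free energy, with a margin of 2.0 kcal/mol (how far that range reaches from its median); neither margin says how accurate a reaction energy is at this level: each measures the spread of the correction.

On this step, by the count of molecules alone, -87.8 kcal/mol plus 18.1 kcal/mol gives -69.7 kcal/mol, 1.5 kcal/mol from the computed -68.2 kcal/mol: inside the count's margin of 2.0 kcal/mol.

By the class's rule the estimate is -87.8 kcal/mol plus 17.4 kcal/mol, or -70.4 kcal/mol: a gap of 2.2 kcal/mol to the computed -68.2 kcal/mol, outside that rule's margin of 2.0 kcal/mol; of the two the rule by the count of molecules lands nearer. B3LYP-D3(BJ)/def2-SVP puts this step's electronic reaction energy too high: on the same geometries ωB97M-V/def2-TZVP gives -96.6 kcal/mol.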